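`C=CC[N:7]=[N+:1]=[N-:3].FC(F)(F)OC[C:2]#[CH:6]>>C=CC[n:7]1[n:1][n:3][cH:6][c:2]1COC(F)(F)F`

`C=CC[N:7]=[N+:1]=[N-:3].c1cc(C[C:2]#[CH:6])co1>>C=CC[n:7]1[n:1][n:3][cH:6][c:2]1Cc1ccoc1`

As drawn, from left to right, either reaction is a 1,3-dipolar cycloaddition of an azide to an alkyne.

One group separates the two structures: the alkyne of the trifluoromethoxy member carries a trifluoromethoxy group where the alkyne of the 3-furyl member carries a 3-furyl group, and everything else in the drawings is identical. The azide partner is the same in both, allyl azide, with its chain of three nitrogens running from N7, bonded to the allyl methylene carbon, through the central N1 to the terminal N3. Each alkyne is a terminal one: C6 bears hydrogen, and C2 bears a methylene carbon. The changed group stands on that methylene carbon, so one carbon lies between it and C2, and it sits on neither alkyne carbon. In the trifluoromethoxy member an oxygen links the methylene carbon to the trifluoromethyl end; in the 3-furyl member a ring carbon of the furan is bonded to it directly. In both reactions two bonds form, N7-C2 and N3-C6, and the drawing shows none breaking. Each product is a triazole, a ring of five atoms made up of N7, N1, N3, C6 and C2, with the allyl group on N7 and the changed group, through its methylene carbon, on C2.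

No lower barrier is named where the two lie within 1.0 kcal/mol; electronic energy and the gas phase hold for every barrier here; the zero of both barriers is the separated molecules; each structure is the one optimised at B3LYP-D3(BJ)/def2-SVP, whatever the level of its energy. At B3LYP/def2-SVP the calculation gives 17.4 kcal/mol for the trifluoromethoxy member and 20.9 kcal/mol for the 3-furyl member; the gap is 3.5 kcal/mol, and the lower barrier is the trifluoromethoxy member's. At B3LYP-D3(BJ)/def2-SVP one finds a barrier of 9.2 kcal/mol for the trifluoromethoxy member and of 10.9 kcal/mol for the 3-furyl member: the two lie 1.7 kcal/mol apart, and the trifluoromethoxy member has the lower barrier. The trifluoromethoxy member's barrier moves by -8.2 kcal/mol from B3LYP/def2-SVP to B3LYP-D3(BJ)/def2-SVP, the 3-furyl member's by -10.0 kcal/mol; the 3-furyl member's barrier less the trifluoromethoxy member's makes a gap of +3.5 kcal/mol before the change and of +1.7 kcal/mol after, a move of 1.8 kcal/mol. With 420 pairs of 327 reactions of this class counted, barriers move by 6.4 kcal/mol in the median, gaps by 0.6 kcal/mol, each taken without its sign; in eight of ten pairs the gap moves by 1.4 kcal/mol at most; counted over the 213 pairs whose gap is called at B3LYP/def2-SVP: the same order at B3LYP-D3(BJ)/def2-SVP in 163, the other order in 7, too close to call in 43; this pair is one of those counted. If a further pair of this class is in question, the gap at B3LYP/def2-SVP stands for the gap at B3LYP-D3(BJ)/def2-SVP, give or take 1.4 kcal/mol in eight cases of ten; a barrier by itself moves by 6.4 kcal/mol in the median, at least twice as far as a gap (0.6 kcal/mol); how true either level is lies outside these numbers. Worked on this pair: a move of 1.8 kcal/mol, beyond the 1.4 kcal/mol that eight of ten keep; the trifluoromethoxy member has the lower barrier at B3LYP/def2-SVP and at B3LYP-D3(BJ)/def2-SVP alike: the order holds.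

How often such an estimate holds was counted on some computed cases of the class; for further cases it may hold less often.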